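`C[C:6](C)=[CH:3]OC(F)(F)F.C1CC1[C:7](=[O:8])[O:10][OH:9]>>C[C:6]1(C)[C@H:3](OC(F)(F)F)[O:9]1.C1CC1[C:7]([OH:8])=[O:10]`

`C[C:6](C)=[CH:3]CC#N.C1CC1[C:7](=[O:8])[O:10][OH:9]>>C[C:6]1(C)[C@H:3](CC#N)[O:9]1.C1CC1[C:7]([OH:8])=[O:10]`

Each of the two reactions drawn here, read from left to right, is an epoxidation of an alkene by a peracid (the Prilezhaev reaction).

The single change between the two structures is the group on C3: the trifluoromethoxy member carries a trifluoromethoxy group there, bound through its oxygen, and the cyanomethyl member carries a cyanomethyl group, bound through its methylene carbon, with the cyano group attached to that carbon. Everything else is common to both members. The alkene partner has its double bond between C6 and C3; C6 bears two methyl groups, and C3 bears one hydrogen beside the varied group. The oxidant is the peracid of cyclopropanecarboxylic acid: C7 carries the cyclopropyl ring, the carbonyl oxygen O8 and the peroxy chain, in which O10 is bonded to C7 and O9 bears H9.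

In both reactions C6-O9 and C3-O9 form, O9-O10 breaks, O9-H9 breaks and H9-O8 forms. C6-C3 drops to a single bond, C7-O8 drops to a single bond, and O10-C7 rises to a double bond. C3 is one of the two carbons that take up O9, so the varied group stands directly on an atom that acquires a new bond.

The products are an epoxide and cyclopropanecarboxylic acid. The epoxide is a three-membered ring of one oxygen and two carbons, with the two methyl groups on one ring carbon and the varied group on the other; the acid is the same in both members.

Gaps of 1.0 kcal/mol or less are left uncalled; a barrier means, for both members, the height above the separated molecules; the energies in both media rest on the geometries optimised in the gas phase; the barriers are given in electronic energy, all of them at B3LYP-D3(BJ)/def2-SVP.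

The barriers in the gas phase are 10.1 kcal/mol for the trifluoromethoxy member and 9.0 kcal/mol for the cyanomethyl member, a gap of 1.1 kcal/mol with the cyanomethyl member as the lower.

The trifluoromethoxy member's barrier stands at 9.1 kcal/mol and the cyanomethyl member's at 8.3 kcal/mol in a conductor-like polarizable continuum model of toluene; the gap, 0.8 kcal/mol, is too close to call.

Going from the gas phase to the conductor-like model of toluene, the barrier of the trifluoromethoxy member moves by -1.0 kcal/mol, that of the cyanomethyl member by -0.7 kcal/mol; with its sign, as the cyanomethyl member's barrier less the trifluoromethoxy member's, the gap reads -1.1 kcal/mol and then -0.8 kcal/mol: a move of 0.3 kcal/mol.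

For the 549 pairs counted in this class, which 402 reactions make up, 0.8 kcal/mol is the median size of a barrier's move and 0.3 kcal/mol that of a gap's; eight of ten gaps move by 0.7 kcal/mol or less; among the 388 pairs with a called gap in the gas phase the order is the same in the conductor-like model of toluene for 357, the other way round for none and too close to call for 31; this pair is one of those counted.

When a further pair of the class is taken up, the gap in the conductor-like model of toluene is usually found within 0.7 kcal/mol of the gap in the gas phase; the barriers themselves move at least twice as far: 0.8 kcal/mol in the median against 0.3 kcal/mol; these numbers leave aside how near the continuum model comes to the truth.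

Here the gap moves by 0.3 kcal/mol, which is within the allowance of 0.7 kcal/mol; the order of the two is called in the gas phase and too close to call in the conductor-like model of toluene.

How often such an estimate holds was counted on some computed cases of the class; for further cases it may hold less often.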